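Let us start with what we can read off the board. The diene `F/[CH:9]=[CH:5]/[CH:7]=[CH2:2]` has a fluorine on its terminal carbon C9, and its other terminus, C2, is a bare methylene end. The ketone `C=CC(=O)[CH:8]=[CH2:4]` carries two vinyl arms on one carbonyl group. In the labelled arm, C8 stands next to the carbonyl carbon and C4 is the unsubstituted end. Two bonds form in each path, and a ring of six atoms closes. In all four paths C7-C5 rises to a double bond, while C2-C7, C5-C9 and the bond between C4 and C8 drop to a single bond.

The fork lies in the pairing of the ends. The ortho paths form C2-C4 and C9-C8, drawn here for the endo ortho path: `F/[CH:9]=[CH:5]/[CH:7]=[CH2:2].C=CC(=O)[CH:8]=[CH2:4]>>C=CC(=O)[C@H:8]1[C@@H:9](F)[CH:5]=[CH:7][CH2:2][CH2:4]1`. There the new ring carries the fluorine and the acyl group on neighbouring carbons. The meta paths form C2-C8 and C9-C4, drawn here for the exo meta path: `F/[CH:9]=[CH:5]/[CH:7]=[CH2:2].C=CC(=O)[CH:8]=[CH2:4]>>C=CC(=O)[C@@H:8]1[CH2:2][CH:7]=[CH:5][C@@H:9](F)[CH2:4]1`. There C4 stands between the fluorine-bearing carbon and the acyl-bearing carbon. Each pairing has an exo and an endo path, and in all four transition states the ketone's carbonyl group is s-cis to the reacting double bond beside it, with the reacting atoms in a ring of six atoms.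

What should the structures alone tell us? The forecaster reasoned that the fluorine on C9 would act as a weak lone-pair donor and make C2 the more nucleophilic end of the diene. It reasoned that the carbonyl group would pull electron density from C8 and leave C4 the most electrophilic end. The forecaster judged that C2 with C4 and C9 with C8 would be the best matched pairing. It thought that the meta pairing should lie higher. The forecaster reasoned that an endo carbonyl group would gain a stabilising overlap with the developing pi system at C5 and C7. The forecaster expected that endo would lie below exo within each pairing. It expected that the gap between the pairings would exceed the gap between endo and exo.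

Energies are given in electronic energy at ωB97M-V/def2-TZVP//B3LYP-D3(BJ)/def2-SVP in the gas phase, unless something else is named, and a barrier is counted from the separated molecules. The blind forecast that the barriers would rise in the order the endo ortho path, the exo ortho path, the endo meta path and the exo meta path stays open: the calculation does not settle it: in rising order of the barrier in electronic energy above the separated molecules at ωB97M-V/def2-TZVP//B3LYP-D3(BJ)/def2-SVP in the gas phase: the endo ortho path, 14.3 kcal/mol, and the exo ortho path, 14.7 kcal/mol, and the endo meta path, 15.0 kcal/mol, and the exo meta path, 15.3 kcal/mol, about the same.

Now we walk each path up to its transition state and ask how far the new bonds have come. The bond orders are of Wiberg's kind, in the IAO basis, at B3LYP-D3(BJ)/def2-SVP. The exo ortho path has 2.06 Å for C2-C4 and 2.57 Å for C9-C8 at the transition state of the exo ortho path, and on average the two forming bonds stand at 33% of their change in bond order. The endo ortho path has 2.06 Å for C2-C4 and 2.57 Å for C9-C8 at the transition state of the endo ortho path, and on average the two forming bonds stand at 33% of their change in bond order. Turning to the other pairing, the exo meta path has 2.50 Å for C2-C8 and 2.06 Å for C9-C4 at the transition state of the exo meta path, and on average the two forming bonds stand at 34% of their change in bond order. The endo meta path has 2.48 Å for C2-C8 and 2.08 Å for C9-C4 at the transition state of the endo meta path, and on average the two forming bonds stand at 34% of their change in bond order.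

Where do the two ortho paths stand against each other? The barrier in electronic energy above the separated molecules at ωB97M-V/def2-TZVP//B3LYP-D3(BJ)/def2-SVP in the gas phase of the exo ortho path and that of the endo ortho path lie 0.4 kcal/mol apart, which counts as about the same. The endo ortho path and the exo ortho path lie too close to name a winner. Now we bring in the endo meta path: the barrier in electronic energy above the separated molecules at ωB97M-V/def2-TZVP//B3LYP-D3(BJ)/def2-SVP in the gas phase of the endo meta path and that of the endo ortho path lie 0.7 kcal/mol apart, which counts as about the same. The remaining comparison is with the exo meta path: the barrier in electronic energy above the separated molecules at ωB97M-V/def2-TZVP//B3LYP-D3(BJ)/def2-SVP in the gas phase of the exo meta path lies 1.1 kcal/mol above that of the endo ortho path.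

What sets the four transition states apart? We take one question at a time, beginning with their position on the path: the transition state is early in all four paths. Next comes the balance between the two forming bonds: in rising order of the synchronicity at the transition state: the endo ortho path, 0.60, and the exo ortho path, 0.64, about the same; the endo meta path, 0.73, and the exo meta path, 0.73, about the same. Within the ortho pair, at the transition state of the exo ortho path, C9-C8 is less advanced than C2-C4, and at the transition state of the endo ortho path, C2-C4 is further along than C9-C8. Within the meta pair, at the transition state of the exo meta path, C9-C4 is further along than C2-C8, and at the transition state of the endo meta path, C9-C4 is further along than C2-C8.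

Now the reaction energies, once the ring has closed. In rising order of the reaction energy in electronic energy between the separate, relaxed molecules of the two sides at ωB97M-V/def2-TZVP//B3LYP-D3(BJ)/def2-SVP in the gas phase: the exo meta path, -49.3 kcal/mol; the exo ortho path, -47.9 kcal/mol, and the endo meta path, -47.7 kcal/mol, about the same; the endo ortho path, -46.3 kcal/mol.

We finish with a second set of barriers, for us to weigh against the first. We write up a barrier of 7.3 kcal/mol in electronic energy above the separated molecules at B3LYP-D3(BJ)/def2-SVP in the gas phase on the exo ortho path. Next to it goes a barrier of 7.1 kcal/mol in electronic energy above the separated molecules at B3LYP-D3(BJ)/def2-SVP in the gas phase on the endo ortho path. Then comes a barrier of 8.7 kcal/mol in electronic energy above the separated molecules at B3LYP-D3(BJ)/def2-SVP in the gas phase on the exo meta path. The board ends with a barrier of 8.4 kcal/mol in electronic energy above the separated molecules at B3LYP-D3(BJ)/def2-SVP in the gas phase on the endo meta path.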